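`C[C@H](C[Si](C)(C)C)[c:1]1[n:8][s:4][c:6](=O)[o:7]1>>C[C@H](C[Si](C)(C)C)[C:1]#[N+:8][S-:4].O=[C:6]=[O:7]`

`COC(OC)[C@H](C)[c:1]1[n:8][s:4][c:6](=O)[o:7]1>>COC(OC)[C@H](C)[C:1]#[N+:8][S-:4].O=[C:6]=[O:7]`

Each of the two reactions drawn here, read from left to right, is a loss of carbon dioxide from a 1,3,4-oxathiazol-2-one to a nitrile sulfide.

One change separates the two structures: the (trimethylsilyl)methyl member carries a (trimethylsilyl)methyl group where the dimethoxymethyl member carries a dimethoxymethyl group. The first group is a methylene joined to a silicon with three methyl groups; the second is a carbon with one hydrogen and two methoxy groups. Everything else is drawn the same. Each molecule has a five-membered ring, running C1, N8, S4, C6, O7 and back to C1, and C6 also carries a doubly bonded oxygen outside the ring. On C1 stands the side chain, whose attached carbon is a stereocentre bearing one hydrogen, one methyl group and the changed group. The changed group sits on that stereocentre: not on an atom that loses a bond, but on an atom next to one. In both reactions, C1-O7 and S4-C6 break, and no new bond is drawn between separate atoms. The ring opens into two products. One is carbon dioxide, built from C6, O7 and the outer oxygen. The other is the nitrile sulfide, with C1 triply bonded to N8, a positive formal charge on N8 and a negative one on the terminal S4, and the side chain still on C1.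

Electronic energy and the gas phase apply to every barrier here; each structure is the one optimised at B3LYP-D3(BJ)/def2-SVP, whatever the level of its energy; either member's barrier starts from the reactant at its lowest located minimum; at 1.0 kcal/mol or less a gap counts as too close to call.

The barriers at B3LYP/def2-SVP are 32.2 kcal/mol for the (trimethylsilyl)methyl member and 31.3 kcal/mol for the dimethoxymethyl member: 0.9 kcal/mol apart, and so too close to call.

At B3LYP-D3(BJ)/def2-SVP the calculation gives 32.2 kcal/mol for the (trimethylsilyl)methyl member and 31.0 kcal/mol for the dimethoxymethyl member: the dimethoxymethyl member has the lower barrier, by 1.2 kcal/mol.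

From B3LYP/def2-SVP to B3LYP-D3(BJ)/def2-SVP the (trimethylsilyl)methyl member's barrier moves by 0.0 kcal/mol and the dimethoxymethyl member's by -0.3 kcal/mol; the gap between the two, counted as the dimethoxymethyl member's barrier less the (trimethylsilyl)methyl member's, changes from -0.9 kcal/mol to -1.2 kcal/mol, by 0.3 kcal/mol.

Across 189 counted pairs of 157 reactions in this class, the sizes of the moves have these medians: 0.2 kcal/mol for a barrier, 0.1 kcal/mol for a gap; for eight of ten gaps the move is 0.3 kcal/mol or less; 73 of the pairs have a gap that is called at B3LYP/def2-SVP: at B3LYP-D3(BJ)/def2-SVP the order is kept in 62 of these, turned round in none and too close to call in 11; this pair is one of those counted.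

For a further pair of this class, the gap at B3LYP-D3(BJ)/def2-SVP is usually found within 0.3 kcal/mol of the gap at B3LYP/def2-SVP; against a gap's 0.1 kcal/mol, a barrier's own median move is 0.2 kcal/mol: twice as much or more; the 0.3 kcal/mol comes from the spread of the gaps' moves and says nothing of the error of either level.

This pair's own move of the gap, 0.3 kcal/mol, lies within the 0.3 kcal/mol that covers eight cases of ten; and an order that cannot be called at B3LYP/def2-SVP is called at B3LYP-D3(BJ)/def2-SVP: the lower barrier is the dimethoxymethyl member's.

How often such an estimate holds was counted on some computed cases of the class; for further cases it may hold less often.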